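As drawn in `CC(C)[C:7]#[CH:5].C[S:3][OH:6]>>CC(C)/[CH:7]=[CH:5]/[S@@:3](C)=[O:6]`, an isopropyl group sits on C7 of the triple bond, and C5, the terminal carbon, carries one hydrogen. The branching carbon of the isopropyl group stands directly next to C7 and bears two methyl groups and one hydrogen. This first molecule is a terminal alkyne. Its partner is methanesulfenic acid, in which S3 bears a methyl group and O6, and O6 bears H6. Two new bonds form at the alkyne, and one bond breaks in the acid. O6-H6 breaks, and H6 passes to C7, where C7-H6 forms. In the same step, S3 attaches to the terminal carbon as C5-S3 forms. The product is a vinyl sulfoxide: C7 and C5 are now joined by a double bond, C7 bears the former H6 beside the isopropyl group, C5 bears S3 beside its own hydrogen, and S3 is a stereogenic sulfur that bears O6 as its sulfoxide oxygen.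

For this reaction's class there is a card (a summary in numbers, counted over reactions of one class), made from 43 reactions that we computed ourselves; as drawn, each is a syn addition of a sulfenic acid to an alkyne over five centres, giving the vinyl sulfoxide; without exception they pair a terminal alkyne with methanesulfenic acid or another sulfenic acid; the card takes, of each reaction, the path that forms the new stereogenic double bond in the (E) form. What changes across the card's reactions: the group on the triple bond and the group on the sulfur of a sulfenic acid; apart from that they are drawn alike. All energies here are electronic, at ωB97M-V/def2-TZVP//B3LYP-D3(BJ)/def2-SVP in the gas phase, and a barrier is measured from the separated molecules. With 14.5 kcal/mol as their median, eight of ten of the card's barriers fall between 9.9 kcal/mol and 17.8 kcal/mol. Estimating each member by the median of all the others gives a mean absolute error of 2.6 kcal/mol, and 42% of the members come out within two kcal/mol. The estimate for this reaction is 14.5 kcal/mol: the median of the members beside it. Computed for this reaction itself, the barrier is 15.9 kcal/mol. This reaction's barrier falls inside the span of eight of ten of the card's barriers. The estimate missed by 1.4 kcal/mol, too low; that is smaller than the card's mean error of 2.6 kcal/mol. At the saddle point, C7-H6: between 1.41 Å and 1.57 Å in eight of ten of the card's reactions, 1.49 Å by the card's estimate, 1.45 Å in the calculation; C5-S3: between 2.28 Å and 2.38 Å in eight of ten of the card's reactions, 2.33 Å by the card's estimate, 2.35 Å in the calculation; O6-H6: between 1.09 Å and 1.19 Å in eight of ten of the card's reactions, 1.14 Å by the card's estimate, 1.16 Å in the calculation.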